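In the step `CC(C)/[CH:6]=[S+:5]/[O-:8].O=C[CH:4]=[CH2:9]>>CC(C)[C@@H:6]1[S:5][O:8][C@H:4](C=O)[CH2:9]1` an isopropyl group sits on C6, which also carries one hydrogen and is double-bonded to S5. S5 carries O8, and the drawing places a formal positive charge on S5 and a formal negative charge on O8. C6, S5 and O8 are therefore an open chain of three atoms. In the other partner, C4 and C9 are the two carbons of the carbon-carbon double bond. A formyl group sits on C4, and C9 is a methylene end that carries no substituent. Comparing the two sides of the arrow tells which bonds must change. The product contains a ring of five atoms, running from C6 to S5, O8, C4 and C9 and back to C6. Closing this ring takes two new bonds. C6-C9 forms between the carbon bearing the isopropyl group and the methylene end. O8-C4 forms between the oxygen and the carbon bearing the formyl group. C6-S5 drops to a single bond, and C4-C9 drops to a single bond. S5 keeps C6 and O8 as its two neighbours, and neither S5 nor O8 carries a formal charge in the product. The isopropyl group stays on C6 and the formyl group stays on C4, both outside the ring, with C9 as the methylene between these two carbons. C6 and C4 are stereocentres in the product as drawn. The transition state of this step is endo, with the formyl group s-trans to the C4-C9 double bond, and at it the reacting atoms form a ring of five atoms. Energies are electronic, at B3LYP-D3(BJ)/def2-SVP; the barrier is counted from the complex of the two partners; each number in a solvent rests on single points at the gas-phase geometries and is set against the gas phase; 0.5 kcal/mol or less counts as about the same. The calculation finds a barrier of 11.7 kcal/mol in the gas phase. In the conductor-like model acetonitrile raises the barrier by 0.6 kcal/mol and toluene raises it by 0.3 kcal/mol: the second counts as about the same as in the gas phase. In SMD acetonitrile raises the barrier by 0.2 kcal/mol and toluene raises it by 0.2 kcal/mol: both count as about the same as in the gas phase. Which of the two continuum models is used, the conductor-like one or SMD, moves the barrier by no more than 0.5 kcal/mol for either solvent. By charge is meant the IAO charge. The labelled atoms are C6, S5 and O8 of the isopropyl-bearing partner and C4 and C9 of the formyl-bearing partner; at them C6-C9 and O8-C4 form, and C6-S5 and C4-C9 drop to a single bond. The labelled atoms bear 0.43 e less charge, whatever its sign, at the transition state than at the reactant end of the path. In every 100 of the 7,221 steps computed alike whose labelled atoms bear over 0.10 e less charge, signs aside, at the transition state, acetonitrile in the conductor-like model lowers the barrier in 31, raises it in 32 and leaves it about the same in 37: this step belongs to the 32 with the higher barrier; in SMD acetonitrile leaves this step's barrier about the same. The def2-SVP basis is too small for the bonds of oxidised sulfur. On the same geometries the more reliable ωB97M-V/def2-TZVP gives this step a gas-phase barrier of 20.4 kcal/mol.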